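Consider the rearrangement `N/[C:9](=[N:5]\C(=O)O)[CH:1]=O>>[NH2+]=[C-:9][N:5](C(=O)O)[CH:1]=O`, treated at B3LYP-D3(BJ)/def2-SVP in the gas phase. What is the barrier, taken as electronic energy and counted from the minimum at the reactant end of the path? How long is each forming or breaking bond at the transition state?

The solution starts from the drawn structures. In the reactant `N/[C:9](=[N:5]\C(=O)O)[CH:1]=O` the formyl carbon C1 is attached to C9, and C9 is doubly bonded to N5, which bears the carboxylic acid group. In the product `[NH2+]=[C-:9][N:5](C(=O)O)[CH:1]=O` the formyl group sits on N5. C9-C1 breaks and C1-N5 forms, so the formyl group migrates between neighbouring atoms. C9, left with two neighbours, is drawn with a negative formal charge beside an iminium nitrogen. The three reacting atoms C1, C9 and N5 make up a three-membered ring at the saddle point.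

Does the migration pass through an intermediate? At this level the path runs in one stage. Where along the path does the saddle point lie? The calculation gives a mean progress of 49% over the two forming and breaking bonds (by Wiberg bond order) at the transition state, and this is a central transition state. How strongly is the migrating carbon held by each partner? The bond orders answer: the Wiberg bond order (IAO basis) of C1-N5 at the transition state, 0.63, and that of C9-C1, 0.60, are about the same. What becomes of the link within the ring that stays? The calculation finds a Wiberg bond order (IAO basis) of 1.33 for C9-N5 at the transition state. The saddle point is characterised by a single imaginary frequency of 366i cm-1. The energy balance of the step is a reaction energy of 26.5 kcal/mol in electronic energy between the minima at the two ends of the path.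

To sum up, the barrier is 50.7 kcal/mol in electronic energy, counted from the reactant, at B3LYP-D3(BJ)/def2-SVP in the gas phase. At the saddle point C1-N5 is 1.62 Å and C9-C1 is 1.73 Å.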